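A forecaster working from this step alone could see the two structures, the bonds that change, the level, the medium and the boat shape of the path; it could see no number of the calculation. The step as drawn is `COc1cccc([C:8]([O:1][CH2:7][CH:6]=[CH2:5])=[CH2:9])c1>>COc1cccc([C:8](=[O:1])[CH2:9][CH2:5][CH:6]=[CH2:7])c1`.

As drawn, from left to right, this step is a Claisen-type [3,3]-sigmatropic rearrangement of an allyl vinyl or allyl aryl ether, sulfide or amine.

On the left, O1 links C8 to the allyl chain C7, C6, C5, and C5 is the methylene end of a terminal double bond. C8 also carries the aryl ring, with its methoxy group in the meta position, and it has a double bond to the methylene end C9. On the right, C8 is a ketone carbon bonded to O1, the ring and C9, and C9 is joined to C5, with a terminal double bond between C6 and C7. C9-C5 forms and O1-C7 breaks. C8-O1 rises to a double bond and C9-C8 drops to a single bond; C7-C6 rises to a double bond and C6-C5 drops to a single bond. The atoms O1, C8, C9, C5, C6 and C7 make up the ring of six atoms in the transition state, and the path in question is the boat one, with these atoms lying roughly as in the boat form of cyclohexane.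

The forecaster expected the boat arrangement to lie above a chair arrangement in energy. It reasoned that eclipsing along the forming and breaking bonds should penalise the boat, along with a flagpole interaction. The forecaster thought that the aryl group on C8 would stabilise the developing carbonyl by conjugation. It expected this group to interact weakly with the reacting termini and to lower the barrier a little. The forecaster pictured a loose transition state with O1-C7 stretched substantially and C9-C5 still long. It expected the boat geometry to be somewhat looser than a chair. The forecaster reasoned that the strong carbonyl bond should place the saddle point somewhat early for bond formation. It concluded that the breaking bond would already have gone a good way, so the transition state would be central overall.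

The setting, unless another is named: electronic energy, ωB97M-V/def2-TZVP//B3LYP-D3(BJ)/def2-SVP, the gas phase, with a barrier measured from the minimum at the reactant end of the path. Along the computed path, the path has a single stage. The step comes with a -21.2 kcal/mol reaction energy between the minima at the two ends of the path, in electronic energy at ωB97M-V/def2-TZVP//B3LYP-D3(BJ)/def2-SVP in the gas phase.

How high is the saddle point? On the geometries optimised at B3LYP-D3(BJ)/def2-SVP, the saddle point's and those of the minima on both sides, the barrier in electronic energy above the minimum at the reactant end of the path in the gas phase comes to 27.2 kcal/mol at B3LYP-D3(BJ)/def2-SVP, 25.6 kcal/mol at B3LYP-D3(BJ)/6-31G(d), 33.8 kcal/mol at M06-2X/6-31G(d), 30.1 kcal/mol at PBE0-D3(BJ)/def2-SVP and 32.7 kcal/mol at ωB97M-V/def2-TZVP. The blind forecast of 32.0 kcal/mol for the barrier in electronic energy above the minimum at the reactant end of the path at ωB97M-V/def2-TZVP//B3LYP-D3(BJ)/def2-SVP in the gas phase proved 0.7 kcal/mol too low, which counts as a hit.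

How does the medium enter? The barrier, counted from the reactant at its lowest located minimum, falls by 1.3 kcal/mol on the way from the gas phase into a conductor-like polarizable continuum model of acetonitrile, at B3LYP-D3(BJ)/def2-SVP, in electronic energy. For the other solvent, the barrier, counted from the reactant at its lowest located minimum, moves by 0.7 kcal/mol on the way from the gas phase into a conductor-like polarizable continuum model of toluene, at B3LYP-D3(BJ)/def2-SVP, in electronic energy: the two values count as about the same.

Geometry comes next. The ether bond starts with an O1-C7 distance of 1.42 Å at the reactant end of the path, and the saddle point has an O1-C7 distance of 1.93 Å at the transition state. The forecast of 1.95 Å for O1-C7 proved 0.02 Å too long, which counts as a hit. The finished carbon-carbon bond has a C9-C5 distance of 1.54 Å at the product end of the path, and the saddle point shows a C9-C5 distance of 2.40 Å at the transition state. The forecast of 2.25 Å for C9-C5 proved 0.15 Å too short, which counts as a hit.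

Electron distribution gives the second view of the saddle point. Bond orders are Wiberg bond orders in the IAO basis and charges are IAO charges, at B3LYP-D3(BJ)/def2-SVP. The two bonds that form and break stand at O1-C7 with a bond order of 0.43 at the transition state and C9-C5 with a bond order of 0.29. Around the ring, the optimised structure has C8-O1 with a bond order of 1.34 and C9-C8 with a bond order of 1.48, and on the allyl side it has C7-C6 with a bond order of 1.38 and C6-C5 with a bond order of 1.55. The oxygen carries -0.34 e on O1 at the reactant end of the path and -0.44 e on O1 at the transition state. The allyl carbon that leaves it carries -0.04 e on C7 at the reactant end of the path and -0.12 e on C7 at the transition state.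

How far have the two bonds come? O1-C7 has made 54% of its change in bond order, and C9-C5 has made 29% of its change in bond order. O1-C7 is further along than C9-C5 at the transition state. On average the two forming and breaking bonds stand at 42% of their change in bond order at the transition state. The blind forecast that the transition state would be central holds: this is a central transition state.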